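`C1C[N+:7]([O-:9])=[CH:3]C1.C/[CH:8]=[CH:5]/C`

The ring in which the bonds change at the saddle point has five atoms: C3, N7, O9, C5 and C8. They come from two molecules, and the step as drawn is `C1C[N+:7]([O-:9])=[CH:3]C1.C/[CH:8]=[CH:5]/C>>C[C@@H:8]1[C@@H:3]2CCC[N:7]2[O:9][C@H:5]1C`. On the left, `[O-:9][N+:7]1=[CH:3]CCC1` has N7 in a five-membered ring, doubly bonded to C3 and singly bonded to O9, with a positive formal charge on N7 and a negative one on O9. Its partner `C/[CH:8]=[CH:5]/C` has C8 and C5 joined by a double bond, with one methyl group on each. Reading across the arrow, C3-C8 forms and O9-C5 forms, while C3-N7 drops to a single bond and C8-C5 drops to a single bond. In the product, C3 and N7 are shared by two rings.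

The step drawn here, read from left to right, is a 1,3-dipolar cycloaddition of a nitrone to an alkene.

Geometry comes first in these notes. The saddle point and the minima on both sides were optimised at B3LYP-D3(BJ)/def2-SVP, and every other level here is a single point on those geometries. What does the dispersion term do to the barrier? What does a change of level do to it, with the structures held fixed? And what is the reaction energy at each level?

Energies are given in electronic energy at B3LYP-D3(BJ)/def2-SVP in the gas phase and a barrier is counted from the separated molecules, unless something else is named.

I write down the shifts before the barriers and keep one order of levels throughout. At B3LYP-D3(BJ)/def2-SVP, in electronic energy, the D3(BJ) dispersion term lowers the barrier, counted from the separated molecules, by 8.9 kcal/mol. The next entry is a single point on the optimised structures. In electronic energy in the gas phase, the change from B3LYP-D3(BJ)/def2-SVP to ωB97M-V/def2-TZVP//B3LYP-D3(BJ)/def2-SVP raises the barrier, counted from the separated molecules, by 5.1 kcal/mol. The other single point gets a line of its own. In electronic energy in the gas phase, the change from B3LYP-D3(BJ)/def2-SVP to ωB97X-D/6-311+G(d,p)//B3LYP-D3(BJ)/def2-SVP raises the barrier, counted from the separated molecules, by 5.1 kcal/mol.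

Now the barriers themselves, in that same order. For the saddle point joining C3 to C8 and O9 to C5, the calculation gives a barrier that comes to 9.4 kcal/mol in electronic energy above the separated molecules at B3LYP-D3(BJ)/def2-SVP in the gas phase. The second entry is a barrier that comes to 18.3 kcal/mol in electronic energy above the separated molecules at B3LYP/def2-SVP//B3LYP-D3(BJ)/def2-SVP in the gas phase. Next comes a barrier that comes to 14.5 kcal/mol in electronic energy above the separated molecules at ωB97M-V/def2-TZVP//B3LYP-D3(BJ)/def2-SVP in the gas phase. The closing entry of this list is a barrier that comes to 14.5 kcal/mol in electronic energy above the separated molecules at ωB97X-D/6-311+G(d,p)//B3LYP-D3(BJ)/def2-SVP in the gas phase.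

The other end of the path gets its own list, again in the same order of levels, with the two reactants on one side and the product on the other. The step as drawn has a -28.3 kcal/mol reaction energy in electronic energy between the separate, relaxed molecules of the two sides at B3LYP-D3(BJ)/def2-SVP in the gas phase. The second line holds a -20.3 kcal/mol reaction energy in electronic energy between the separate, relaxed molecules of the two sides at B3LYP/def2-SVP//B3LYP-D3(BJ)/def2-SVP in the gas phase. Next comes a -33.0 kcal/mol reaction energy in electronic energy between the separate, relaxed molecules of the two sides at ωB97M-V/def2-TZVP//B3LYP-D3(BJ)/def2-SVP in the gas phase. The list closes with a -30.7 kcal/mol reaction energy in electronic energy between the separate, relaxed molecules of the two sides at ωB97X-D/6-311+G(d,p)//B3LYP-D3(BJ)/def2-SVP in the gas phase.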